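Notes to self on the loss of carbon monoxide from `O=C1CC=C(c2cccnc2)C1`. On seeing the structures, the forecaster thought of a cheletropic extrusion, with the carbonyl carbon expected to let go of both ring neighbours in one event. The labelled reaction is `c1cncc([C:5]2=[CH:6][CH2:9][C:7](=[O:4])[CH2:3]2)c1>>[O+:4]#[C-:7].c1cncc([C:5]([CH:6]=[CH2:9])=[CH2:3])c1`.

What the drawing says: the reactant is a five-membered ring ketone. C7 is the carbonyl carbon, bonded to O4 and to the two methylene carbons C9 and C3. C5 bears the pyridyl group and is doubly bonded to C6. On the way to the products C9-C7 breaks and C3-C7 breaks. C9-C6 rises to a double bond, C5-C3 rises to a double bond, C7-O4 rises to a triple bond, and C6-C5 drops to a single bond. What is left is the diene `[CH2:9]=[CH:6][C:5](=[CH2:3])c1cccnc1` with methylene ends at C9 and C3, plus `[C-]#[O+]`.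

The forecaster's reasoning on the barrier ran like this. The forecaster judged that the ring offers nothing to push the process along. It reasoned that giving up two carbon-carbon single bonds should be costly, and that the new diene and the stronger carbon-oxygen bond would repay that only in part. The forecaster argued that the pyridyl group on C5 could stabilise delocalised character in the C3-C5-C6 fragment, and that this should take something off the barrier. The forecaster inferred from the same idea that the two cleavages would be uneven, with C3-C7 expected to be the more stretched and C9-C7 somewhat shorter. On the position of the saddle point, the forecaster reasoned that both bonds would have to stretch considerably for carbon monoxide to take on its own character, so it expected a late transition state.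

Now the calculation, geometry to begin with. Both bonds start alike: the optimised reactant has a C9-C7 distance of 1.53 Å at the reactant end of the path and a C3-C7 distance of 1.53 Å. The saddle point shows a C9-C7 distance of 2.17 Å at the transition state. The forecast of 2.16 Å for C9-C7 is 0.01 Å shorter than the calculated value and counts as a hit. The other bond to the carbonyl carbon comes out with a C3-C7 distance of 2.08 Å. For this second length, the forecast of 2.26 Å for C3-C7 is 0.18 Å longer than the calculated value. The guess that C3-C7 would be the more stretched bond does not hold: C9-C7 is the longer of the two.

Next question: what does the climb cost? Convention to write down once: barriers are counted from the reactant at its lowest located minimum; unless something else is named they are given in free energy (low modes after Grimme, 1 atm), in the gas phase, at ωB97M-V/def2-TZVP//B3LYP-D3(BJ)/def2-SVP. The computed result is a 53.6 kcal/mol barrier in free energy (low modes after Grimme, 1 atm) above the reactant at its lowest located minimum at ωB97M-V/def2-TZVP//B3LYP-D3(BJ)/def2-SVP in the gas phase. On the height, the blind forecast of 44.0 kcal/mol for the barrier in free energy (low modes after Grimme, 1 atm) above the reactant at its lowest located minimum at ωB97M-V/def2-TZVP//B3LYP-D3(BJ)/def2-SVP in the gas phase lies 9.6 kcal/mol under the calculated value. For reference I also note an 11.2 kcal/mol reaction energy in free energy (low modes after Grimme, 1 atm) between the separate, relaxed molecules of the two sides at ωB97M-V/def2-TZVP//B3LYP-D3(BJ)/def2-SVP in the gas phase.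

Then the question of how far the bonds have come at the saddle point. Definition for my own later use: by bond order is meant the Wiberg bond order in the IAO basis, by charge the IAO charge, at B3LYP-D3(BJ)/def2-SVP. At C7 the two breaking bonds keep a C9-C7 bond order of 0.38 at the transition state and a C3-C7 bond order of 0.44. In the carbon frame that becomes the diene there is a C9-C6 bond order of 1.46, a C5-C3 bond order of 1.36 and a C6-C5 bond order of 1.37. The carbonyl bond has a C7-O4 bond order of 2.26. The carbonyl carbon itself carries 0.40 e on C7 at the reactant end of the path and 0.21 e on C7 at the transition state. As a measure of progress, C9-C7 stands at 61% of its change in bond order, and C3-C7 stands at 55% of its change in bond order. On average the two breaking bonds stand at 58% of their change in bond order. The analysis also yields a synchronicity of 0.95 at the transition state, and the path has a single stage. Where that places the saddle point along the path: the blind forecast that the transition state would be late does not hold: the saddle point is central.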